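`C=C[CH:8]=C.C[C:7](=O)[NH2:3]`

C7-C8 and N3-H8 have to form, and C8-H8 and C7-N3 have to break, in this reaction: `C=C[CH:8]=C.C[C:7](=O)[NH2:3]>>C=C[C:8](=C)[C:7](C)=O.[NH3:3]`. The steps of one class all share one pattern of changing bonds between the same elements; in this step a carbon-carbon bond forms, a hydrogen-nitrogen bond forms, a carbon-hydrogen bond breaks and a carbon-nitrogen bond breaks; the members are steps that start from two molecules, taken from a public data set and computed anew. Membership goes by the changing bonds and by which of them share an atom, not by what else the molecules bear; the largest member has 10 non-hydrogen atoms. One molecule, `C=C[CH:8]=C`, is butadiene, and the reacting carbon C8 is one of its two inner carbons. C8 bears H8, a double bond to a terminal methylene group and a single bond to the vinyl group. The other molecule, `C[C:7]([NH2:3])=O`, is acetamide. Its carbonyl carbon C7 bears the oxygen through a double bond, a methyl group and the amino group, whose nitrogen is N3 with two hydrogens on it. The two bonds that break lie one in each molecule: C8-H8 breaks in the diene and C7-N3 breaks in the amide. The two bonds that form each link an atom of the diene to an atom of the amide. At the saddle point C7, C8, H8 and N3 form a ring of four atoms. The new C7-C8 bond gives the ketone `C=C[C:8](=C)[C:7](C)=O`, in which C8 bears an acetyl group in the place of H8, along with its methylene and vinyl groups. The new N3-H8 bond gives ammonia, `[NH3:3]`, with three hydrogens on N3. Measured from the separated molecules, the two barriers share one level, B3LYP-D3(BJ)/def2-SVP in the gas phase, which also gave geometries and harmonic frequencies; in this class two molecules meet at the saddle point. At absolute zero the vibrations still hold energy, the zero-point energy; its change up to the saddle point corrects the electronic barrier. For this step the calculation gives 71.0 kcal/mol in electronic energy and 69.1 kcal/mol with zero-point energy: its correction is -1.9 kcal/mol. Over 130 counted steps of the class: a median correction of -1.6 kcal/mol, -2.6 kcal/mol to -0.4 kcal/mol for four in five; this step's correction lies inside that range. With 1.6 kcal/mol taken off, the electronic barrier met the barrier with zero-point energy within 1.2 kcal/mol in at least four of five counted steps; the same serves for a further step of the class. Here: 71.0 kcal/mol less 1.6 kcal/mol leaves 69.4 kcal/mol, against 69.1 kcal/mol computed: 0.3 kcal/mol apart, inside the margin.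

How often such an estimate holds was counted on some computed cases of the class; for further cases it may hold less often.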